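`C[C:7](O)([N:5]=[O:14])[C:4](=O)O>>C/[C:7](O)=[N+:5](\[O-:14])[C:4](=O)O` is the first reaction. Four named atoms to place. C7 is a saturated carbon with four different neighbours: a methyl group, a hydroxyl group, the nitrogen N5 and the carbon C4. N5 is the nitrogen of a nitroso group, tied to C7 by a single bond and to O14 by a double bond. O14 is the nitroso oxygen, terminal, bonded to nothing else. C4 is the carbon of a carboxylic acid group, with its carbonyl oxygen and its hydroxyl oxygen, and its remaining bond goes to C7. Eight heavy atoms in all: three carbons in a chain of methyl carbon, C7 and C4, then one nitrogen and four oxygens. Counting hydrogens off the drawing: three on the methyl group and one on each of the two hydroxyl oxygens, five bonds to hydrogen, and none of them touches a labelled atom.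

What changes: the carboxylic acid group moves from carbon to the neighbouring nitrogen. C7-C4 breaks and C4-N5 forms. C7-N5 rises to a double bond, and N5-O14 drops to a single bond. So one bond forms and one breaks, and the other two are drawn with a new order. At the end N5 has three partners, C7, C4 and O14, and carries a positive formal charge, while O14 carries a negative one. The reactant has no formal charges at all. C7 goes from four neighbours to three and still holds its methyl and hydroxyl groups. C4 keeps both of its oxygens. Three atoms, C7, C4 and N5, make up the ring at the transition state, and N5-O14 lies outside that ring.

`[H]/[N:2]=[C:3](\C)[C:13]1(C)CN/[C:6]1=[N:12]/[H]>>C/[C:3]([NH2:2])=[C:13](/C)CN[C:6]#[N:12]` is the second reaction. Six named atoms here. C13 is a ring carbon without hydrogen, holding a methyl group, the ring's methylene carbon, C6 and C3. C6 is the other ring carbon next to it, bonded to C13, to the ring nitrogen and, by a double bond, to N12. N12 is an imine nitrogen outside the ring, and it carries H12, the one named hydrogen. C3 is a second imine carbon, also outside the ring, with a methyl group, a single bond to C13 and a double bond to N2. N2 is the nitrogen of that imine and has one hydrogen of its own. The ring has four members: C13, the methylene carbon, the ring nitrogen and C6. Read along the chain, the two imine groups are linked through C13, which gives N2, C3, C13, C6, N12 in a row. Nine heavy atoms: six carbons and three nitrogens. Hydrogens: six on the two methyl groups, two on the methylene carbon, three on the nitrogens, eleven bonds to hydrogen.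

What changes: H12 passes from N12 to N2. N12-H12 breaks and N2-H12 forms. C13-C6 breaks, which opens the four-membered ring. C3-C13 rises to a double bond, C3-N2 drops to a single bond, and C6-N12 rises to a triple bond. So one bond forms and two break. At the end N2 is an amino nitrogen on C3. C3 and C13 share a double bond with a methyl group on each carbon. C13 also holds the methylene carbon, which is bonded to the old ring nitrogen, and that nitrogen is bonded to C6. C6 is now the carbon of a cyano group, and N12 is its nitrogen. The product is an open chain. Six atoms, N2, C3, C13, C6, N12 and H12, make up the ring at the transition state, and each of the six bonds around it is one that changes.

Side by side, each arrow has one molecule on the left and one on the right, and each reaction breaks a carbon-carbon bond and ends with a carbon-nitrogen multiple bond drawn up by one order. The contrasts are plain as well. The first reaction moves a carboxylic acid group and creates a pair of formal charges, and its chain stays a chain. The second moves a hydrogen, opens a ring and ends uncharged. The first molecule is rich in oxygen, and the second holds carbon and nitrogen alone among its heavy atoms. Reading the two arrows once more as a pair, one or more of the bonds that form or break in the second reaction end at a hydrogen atom, in the first reaction none does; both start from one molecule and end as one; the two are paired because their electronic barriers lie within 5.0 kcal/mol, their heavy atoms within three, they share no molecule and are not of one class.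

The level is ωB97M-V/def2-TZVP on geometries from B3LYP-D3(BJ)/def2-SVP in the gas phase throughout; each barrier is counted from the minimum at the reactant end of the path. Zero-point and thermal terms come from a frequency calculation at B3LYP-D3(BJ)/def2-SVP, at 298.15 K. From electronic energy to free energy, the first reaction's barrier in kcal/mol reads 38.6 (electronic energy), 37.3 (zero-point energy added), 37.0 (enthalpy), 38.1 (free energy, harmonic, 1 atm), 37.6 (free energy, low modes after Grimme, 1 M). The barrier of the second reaction, kind by kind, in kcal/mol: 39.5 (electronic energy), 36.2 (with zero-point energy), 35.9 (enthalpy), 36.9 (free energy, harmonic, 1 atm), 36.6 (free energy, low modes after Grimme, 1 M). From 1 atm to 1 M neither free-energy barrier moves: in each reaction one species becomes one saddle point. What is left of the last step once the standard state is set aside, -0.5 in the first reaction and -0.3 kcal/mol in the second, is the low modes' treatment after Grimme. In electronic energy and in free energy (low modes after Grimme, 1 M) alike the two barriers lie within 1.0 kcal/mol of each other. Zero-point energy changes the first reaction's barrier less the second's by +2.0, the step to enthalpy by 0.0, the step to free energy by +0.1 and the last step by -0.2 kcal/mol: +1.9 kcal/mol in all, from -0.9 kcal/mol in electronic energy to +1.0 kcal/mol in free energy (low modes after Grimme, 1 M); a plus raises the first reaction's barrier against the second's. The largest of the four parts is that of zero-point energy; that step leads in 74 of every 100 pairs of this kind (a hydrogen at the changing bonds in one reaction alone; both from one molecule to one) drawn as this one is, computed alike, in which one step leads at all. With zero-point energy the second reaction's barrier changes by -3.3 and the first reaction's by -1.3 kcal/mol: the lower step, by 2.0 kcal/mol, is the second reaction's.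

N12-H12 sits in the second reaction at the imine end outside the ring, on the nitrogen attached to C6. The first reaction has five modes above 2,500 cm-1 in the reactant and five at the saddle point; the second has eleven and ten; in both the first count equals the number of bonds to hydrogen atoms; in the second reaction one bond to hydrogen breaks, N12-H12, and one such mode is missing at the saddle point; in the first reaction none breaks and none is missing. Back on the drawings, the bonds to hydrogen stand on carbons, oxygens and nitrogens; for their stretches and for everything else, of the two zero-point steps the modes above 2,500 cm-1 give -0.2 in the first reaction and -5.1 kcal/mol in the second, 4.9 kcal/mol apart, the lower in the second reaction; all other modes together give -1.1 in the first and +1.8 kcal/mol in the second. The second reaction carries the one hydrogen of this pair with bonds that change, and the zero-point step is the lower where a hydrogen is among the atoms whose bonds form or break, as in 79 of 100 pairs of this kind; here every pair of the kind is counted, whichever step leads, and only the two zero-point steps are compared. Stretches of bonds to hydrogen make up the modes above 2,500 cm-1; the second reaction's saddle point has one such stretch fewer than the reactant, that of the bond to hydrogen that breaks, and that stretch's zero-point energy comes off the barrier; all other modes together take back 2.9 kcal/mol of the 4.9 kcal/mol that the modes above 2,500 cm-1 put between the two zero-point steps.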